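In `[CH:9]#[N+:4][CH2-:8].CCOC(=O)[CH:5]=[C:2](C)C>>CCOC(=O)[C@H:5]1[CH:9]=[N:4][CH2:8][C:2]1(C)C`, the ethyl ester group and one hydrogen sit on C5 of the alkene, two methyl groups sit on C2, one hydrogen sits on C9 of the ylide, and two hydrogens sit on C8. The step drawn here, read from left to right, is a 1,3-dipolar cycloaddition of a nitrile ylide to an alkene. The nitrile ylide `[CH:9]#[N+:4][CH2-:8]` is drawn as a three-atom chain of C9, N4 and C8, with a carbon-nitrogen triple bond from C9 to N4, a formal positive charge on N4 and a formal negative charge on C8. The alkene `CCOC(=O)[CH:5]=[C:2](C)C` is an ethyl ester whose carbonyl carbon is attached to C5, and its carbon-carbon double bond joins C5 to C2. The product `CCOC(=O)[C@H:5]1[CH:9]=[N:4][CH2:8][C:2]1(C)C` is a neutral molecule with a five-membered ring of four carbons and one nitrogen. Two bonds form: C9-C5 forms between the end bearing one hydrogen and the carbon bearing the ester group, and C8-C2 forms between the methylene end and the carbon bearing the two methyl groups. No bond breaks as drawn. C5-C2 drops to a single bond, and the carbon-nitrogen triple bond of the ylide appears as a carbon-nitrogen double bond in the ring. In the product, C5 is a stereocentre drawn with one configuration, and C2 is bonded to four carbons. Each reaction energy is taken between the separate, relaxed molecules of the two sides; electronic energies in the gas phase are used throughout; the geometries come from B3LYP-D3(BJ)/def2-SVP and stay the same at both levels. From B3LYP/def2-SVP to B3LYP-D3(BJ)/def2-SVP this step's reaction energy goes from -55.9 kcal/mol to -64.8 kcal/mol; that is a shift of -8.9 kcal/mol. Over 262 counted steps of this class, the median shift is -7.4 kcal/mol and eight of ten fall between -9.0 kcal/mol and -6.1 kcal/mol; this step, one of those counted, lies inside that span. For a further step of this class, its reaction energy at B3LYP/def2-SVP less 7.4 kcal/mol stands for the one at B3LYP-D3(BJ)/def2-SVP; 1.6 kcal/mol is the margin (how far that span reaches from its median); the margin tells how well the one level can stand in for the other in this class, not how accurate either is. For this step the rule yields -55.9 kcal/mol less 7.4 kcal/mol, that is -63.3 kcal/mol; the value computed at B3LYP-D3(BJ)/def2-SVP is -64.8 kcal/mol, 1.5 kcal/mol away, inside the margin. On the same geometries the more reliable ωB97M-V/def2-TZVP gives this step a reaction energy of -72.5 kcal/mol.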